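Student: How high is the barrier for opening this four-membered ring, and how stretched is the breaking bond at the top?

Tutor: Let us begin with what the forecaster could see, and what it could not. It had the structures, the bonds that change, the level of theory, the medium and the question. It had no number from the calculation. You have the same drawing in front of you: `CCOC(=O)[C:3]1=[CH:6][C:7](=O)[C@H:8]1Cl>>CCOC(=O)/[C:3]([CH:6]=[C:7]=O)=[CH:8]/Cl`.

Read the left side atom by atom. The ring holds four carbons: C3, C6, C7 and C8. C3 carries the ethyl ester and is double-bonded to C6. C7 is the carbonyl carbon of the ring. C8 carries the chlorine and is bonded to both C7 and C3. Now read the right side. The ring is gone: C7-C8 breaks. C3-C8 rises to a double bond, C7-C6 rises to a double bond, and C6-C3 drops to a single bond. The oxygen stays on C7, which now stands between C6 and that oxygen in a chain of two double bonds. C8 keeps its chlorine and C3 keeps its ester.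

As drawn, from left to right, this step is an electrocyclic ring opening of a cyclobutenone to a vinylketene.

The forecaster reasoned from the two groups on the ring. The forecaster pictured the chlorine on C8 as a lone-pair donor at the breaking bond. It reasoned that this chlorine would rotate outward as the ring opens and so would lower the barrier, but it mistook the direction: the drawn product has the chlorine cis to C6, which means inward rotation. It reasoned that the ester on C3 would extend the conjugation of the open chain and would nudge the barrier down as well. The forecaster guessed a figure for the barrier with both groups in mind. The forecaster expected C7-C8 at the transition state to be stretched to a length between a normal single bond and the open chain, and it concluded that the transition state would be central.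

Now to the calculation, one item at a time, beginning with the terms of the comparison. Energies are given in free energy (low modes after Grimme, 1 atm) at ωB97M-V/def2-TZVP//B3LYP-D3(BJ)/def2-SVP in the gas phase, unless something else is named, and a barrier is counted from the reactant at its lowest located minimum. As for the route, the path runs in one stage.

Your first question was the height. For the climb out of `CCOC(=O)C1=CC(=O)[C@H]1Cl`, the calculation gives a barrier in free energy (low modes after Grimme, 1 atm) above the reactant at its lowest located minimum at ωB97M-V/def2-TZVP//B3LYP-D3(BJ)/def2-SVP in the gas phase that comes to 32.5 kcal/mol. The blind forecast of 26.0 kcal/mol for the barrier in free energy (low modes after Grimme, 1 atm) above the reactant at its lowest located minimum at ωB97M-V/def2-TZVP//B3LYP-D3(BJ)/def2-SVP in the gas phase came out 6.5 kcal/mol too low. For the whole step, the energy balance is a reaction energy in free energy (low modes after Grimme, 1 atm) between the separate, relaxed molecules of the two sides at ωB97M-V/def2-TZVP//B3LYP-D3(BJ)/def2-SVP in the gas phase that comes to -10.3 kcal/mol.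

Your second question was the stretch, so let us follow the breaking bond along the path. The optimised structures have C7-C8 measuring 1.57 Å at the reactant end of the path, and C7-C8 measuring 2.12 Å at the transition state. The forecast of 2.08 Å for C7-C8 came out 0.04 Å too short, which counts as a hit.

Charges and bond orders fill in the rest of the saddle point. Charges are IAO charges and bond orders are Wiberg bond orders in the IAO basis, at B3LYP-D3(BJ)/def2-SVP. The two carbons of the breaking bond each carry a charge. The calculation has C7 with a charge of 0.38 e at the reactant end of the path, and C7 with a charge of 0.41 e at the transition state. On the other side of the bond stand C8 with a charge of -0.15 e at the reactant end of the path, and C8 with a charge of -0.22 e at the transition state.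

The breaking bond itself has a bond order of 0.41 for C7-C8. Beside it stand a bond order of 1.31 for C7-C6 and a bond order of 1.28 for C3-C8, along with a bond order of 1.41 for C6-C3. C7-C8 has covered 58% of the way to its product bond order. That brings us to the look of the transition state: the blind forecast that the transition state would be central holds: the saddle point is central.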